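`N#C[C:3]#[N+:2][O-:6].CN(c1ccc(C(F)(F)F)cc1)[C:5]#[N:4]`

A cyano group sits on C3 of the nitrile oxide `N#CC#[N+][O-]`, and C5 of the second molecule `CN(C#N)c1ccc(C(F)(F)F)cc1` carries an amino nitrogen that bears a methyl group and a benzene ring with a trifluoromethyl group para to that nitrogen. The step as drawn is `N#C[C:3]#[N+:2][O-:6].CN(c1ccc(C(F)(F)F)cc1)[C:5]#[N:4]>>CN(c1ccc(C(F)(F)F)cc1)[c:5]1[o:6][n:2][c:3](C#N)[n:4]1`. The step drawn here, read from left to right, is a 1,3-dipolar cycloaddition of a nitrile oxide to a cyano group. In the nitrile oxide a chain runs from C3 through N2 to O6: C3 and N2 share a triple bond, N2 carries the formal positive charge and O6 the formal negative charge. In the second molecule C5 and N4 share a triple bond, and N4 is bonded to nothing else. Two bonds form: C3-N4 joins the carbon end of the nitrile oxide to the nitrogen of the reacting cyano group, and O6-C5 joins the oxygen end to the carbon of that group. The bonds C3-N2 and N4-C5, triple as drawn in the reactants, become ring bonds. At the saddle point the reacting atoms form a ring of five atoms. The product holds a new oxadiazole ring and has no formal charges: C3 now bears N2, N4 and the cyano group, and C5 bears O6, N4 and the amino nitrogen. Both barriers are electronic energies in the gas phase, counted from the separated molecules, on geometries from B3LYP-D3(BJ)/def2-SVP. Between M06-2X/def2-TZVP and ωB97M-V/def2-TZVP this step's barrier moves by -3.4 kcal/mol: from 17.6 kcal/mol to 14.2 kcal/mol. That move has a median of -2.9 kcal/mol in its class (67 steps computed alike) and runs from -3.3 kcal/mol to -2.3 kcal/mol in eight of ten: this step lies under the lower end of that span. For a next step computed alike expect the barrier at ωB97M-V/def2-TZVP within 0.6 kcal/mol of its barrier at M06-2X/def2-TZVP plus the class's median: it held in eight of ten or more of these steps. The bare distance between this step's two barriers is 3.4 kcal/mol; counting the median in, the sum is 14.7 kcal/mol, the distance 0.5 kcal/mol: within the allowance; the allowance is the longer of the span's two sides from the median, so a step beyond the end nearer the median can still lie within the allowance. This step does not belong to the 67 steps counted.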